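`O=[C:5]1C[C:4](O)=[C:1](O)C[O:7]1`

Four atoms form the ring in which everything happens at the saddle point: C1, C4, C5 and O7. In the starting lactone `O=[C:5]1C[C:4](O)=[C:1](O)C[O:7]1` these atoms are part of a six-membered ring. C5 is the carbonyl carbon of the ester and O7 is the ring oxygen bonded to it. C1 and C4 are the two carbons of the double bond, and each of them carries a hydroxyl group. One methylene group links C4 to C5, and another links C1 to O7.

The product `O=[C:5]1C[C@@:4]1(O)[C@:1]1(O)C[O:7]1` holds two three-membered rings joined through C1-C4. To get there, C5-O7 breaks, so the ester linkage is lost. C5-C4 forms, which closes a cyclopropanone with the methylene group between the two carbons. C1-O7 forms, which closes an epoxide with the other methylene group. C1-C4 drops to a single bond. The whole change is drawn as one step: `O=[C:5]1C[C:4](O)=[C:1](O)C[O:7]1>>O=[C:5]1C[C@@:4]1(O)[C@:1]1(O)C[O:7]1`.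

A bench chemist reading such a scheme asks two things. How high is the climb to that four-atom ring? And how much does the answer depend on the level chosen for the energy? The conventions come before any number: the level is B3LYP-D3(BJ)/def2-SVP in the gas phase and the energies are given in electronic energy, unless something else is named; a barrier is counted from the minimum at the reactant end of the path.

On its own geometries, the calculation gives a 97.1 kcal/mol barrier in electronic energy above the minimum at the reactant end of the path at B3LYP-D3(BJ)/def2-SVP in the gas phase. For the energy change of the step, the calculation gives a 66.1 kcal/mol reaction energy in electronic energy between the minima at the two ends of the path at B3LYP-D3(BJ)/def2-SVP in the gas phase.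

What happens when the same structures are taken to the next level by name? There the calculation gives a 97.4 kcal/mol barrier in electronic energy above the minimum at the reactant end of the path at B3LYP/def2-SVP//B3LYP-D3(BJ)/def2-SVP in the gas phase. As the calculation has it, going from B3LYP-D3(BJ)/def2-SVP to B3LYP/def2-SVP//B3LYP-D3(BJ)/def2-SVP, in electronic energy in the gas phase, moves the barrier, counted from the minimum at the reactant end of the path, by 0.2 kcal/mol, which counts as about the same. For the step as a whole this level gives a 65.4 kcal/mol reaction energy in electronic energy between the minima at the two ends of the path at B3LYP/def2-SVP//B3LYP-D3(BJ)/def2-SVP in the gas phase.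

The third level comes next, again on the same structures. Here the calculation gives a 98.0 kcal/mol barrier in electronic energy above the minimum at the reactant end of the path at ωB97M-V/def2-TZVP//B3LYP-D3(BJ)/def2-SVP in the gas phase, and for the step it gives a 61.7 kcal/mol reaction energy in electronic energy between the minima at the two ends of the path at ωB97M-V/def2-TZVP//B3LYP-D3(BJ)/def2-SVP in the gas phase. As for the barrier, the calculation finds that going from B3LYP-D3(BJ)/def2-SVP to ωB97M-V/def2-TZVP//B3LYP-D3(BJ)/def2-SVP, in electronic energy in the gas phase, moves the barrier, counted from the minimum at the reactant end of the path, by 0.9 kcal/mol, which counts as about the same.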